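What has to be known about this reaction as drawn: `c1ccc(cc1)C1CC[N:1](CCCC#Cc2cccnc2)CC=1.C([CH2:3][Br:8])=C>>C=C[CH2:3][N@+:1]1(CCCC#Cc2cccnc2)CC=C(c2ccccc2)CC1.[Br-:8]`? The forecaster reasoned that two neutral molecules should become an ion pair. What happens here is a substitution of halide by a tertiary amine. The forecaster pictured N1 attacking C3 from the back, with bromide expelled in a single displacement.

What should that mean for the barrier? The forecaster reasoned that strong charge separation at the transition state should push the barrier up. Which features might pull the other way? The forecaster judged N1 to be a fairly basic nitrogen. It thought the allylic ring carbon should reduce that donor strength slightly. It expected the ring to tie back two of the substituents on N1. It reasoned that the vinyl group next to C3 should stabilise the nearly planar carbon at the saddle point. It judged bromide to be a good leaving group. It also expected dispersion attraction between the large substrate and the allyl bromide to lower the barrier. From these arguments the forecaster expected one definite height.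

What about the two changing bonds? The forecaster reasoned that the need to build up charge separation should stretch C3-Br8 strongly beyond its normal length. It expected N1-C3 to be fairly short at the transition state but clearly longer than in the product.

Each of these claims needs a number, and the energy comes first. The source of structures and energies is a neural network potential named OrbMol v2. The scale is gas-phase electronic energy, from the isolated molecules, save where noted. How large is the barrier? The calculation arrives at a 19.3 kcal/mol barrier. The blind forecast of 15.0 kcal/mol for the barrier lay 4.3 kcal/mol too low. A single initial conformer underlies the barrier.

How far have the two bonds changed at the transition state? GFN2-xTB supplied the Wiberg bond orders and the charges. The computation yields N1-C3 with a bond order of 0.35 at the saddle point and C3-Br8 with a bond order of 0.45.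

Bond orders alone leave the distances open, so the lengths have to be asked for bond by bond. For a baseline on the breaking bond, the optimised structures have C3-Br8 of length 1.96 Å at the reactant end. Against that stands C3-Br8 at 2.56 Å in the transition structure. The forecast of 2.58 Å for C3-Br8 lay 0.02 Å too long.

What of the forming bond? Its reference is N1-C3 at 1.52 Å at the path's end. The saddle point itself has N1-C3 at 1.99 Å in the transition structure. The guess of 2.03 Å for N1-C3 ended up 0.04 Å too long. The potential mimics ωB97M-V/def2-TZVPD.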